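The 2-fluorophenyl member: `C[N+:9]([B-:6](F)(F)[CH2:4][C:7](c1ccccc1F)=[CH2:8])=[CH2:1]>>C[N:9]([B:6](F)F)[CH2:1][CH2:8][C:7](c1ccccc1F)=[CH2:4]`. The 3-cyanophenyl member: `C[N+:9]([B-:6](F)(F)[CH2:4][C:7](c1cccc(C#N)c1)=[CH2:8])=[CH2:1]>>C[N:9]([B:6](F)F)[CH2:1][CH2:8][C:7](c1cccc(C#N)c1)=[CH2:4]`. Each of the two reactions drawn here, read from left to right, is a transfer of the allyl group from boron to the imine carbon within the adduct of an allylborane with an imine, over a ring of six, giving an aminoborane.

One thing differs between the two structures: the aryl group on C7. The 2-fluorophenyl member has a phenyl ring with a fluorine atom on the ring carbon next to the one bonded to C7. The 3-cyanophenyl member has a phenyl ring with a cyano group on the ring carbon two along from the one bonded to C7. Everything else is common to both.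

Each reactant is a single molecule. N9 carries a methyl group, a double bond to the methylene C1 and a bond to B6, and it has the formal positive charge. B6 has the formal negative charge and carries two fluorine atoms and the methylene C4. C4 is bonded to C7, and C7 is double-bonded to the methylene C8. Read as a chain, the atoms run C1, N9, B6, C4, C7, C8, with C1 and C8 as the two ends.

C8-C1 forms and C4-B6 breaks. C8-C7 drops to a single bond, C7-C4 rises to a double bond, and N9-C1 drops to a single bond. The changed group is bonded to C7, the atom between C4 and C8; C7 is an end of neither C8-C1 nor C4-B6.

Each product is an aminoborane with no formal charges. N9 carries the methyl group, B6 with its two fluorine atoms, and C1. C1 is bonded to C8, C8 to C7, and C7 holds the aryl group and a double bond to the methylene C4.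

All barriers here are electronic energies from one level, B3LYP-D3(BJ)/def2-SVP; the two barriers have the same kind of zero: the reactant at its lowest located minimum; one set of geometries, from the gas phase, serves both media; which barrier is the lower is said only for gaps over 1.0 kcal/mol.

For the 2-fluorophenyl member the barrier in the gas phase is 12.4 kcal/mol, for the 3-cyanophenyl member it is 13.6 kcal/mol; the gap is 1.2 kcal/mol, and the lower barrier is the 2-fluorophenyl member's.

The barriers in a conductor-like polarizable continuum model of toluene are 13.9 kcal/mol for the 2-fluorophenyl member and 14.8 kcal/mol for the 3-cyanophenyl member: 0.9 kcal/mol apart, and so too close to call.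

With the change of medium the 2-fluorophenyl member's barrier moves by +1.5 kcal/mol and the 3-cyanophenyl member's by +1.2 kcal/mol; the gap, the 3-cyanophenyl member's barrier less the 2-fluorophenyl member's, goes from +1.2 kcal/mol to +0.9 kcal/mol: a move of 0.3 kcal/mol.

With 101 pairs of 97 reactions of this class counted, a barrier's move has a median size of 1.2 kcal/mol, a gap's move one of 0.3 kcal/mol, and eight of ten gaps move by no more than 0.6 kcal/mol; among the 71 pairs with a called gap in the gas phase the order is the same in the conductor-like model of toluene for 66, the other way round for none and too close to call for 5; this pair is one of those counted.

Where a further pair of the class comes in, the estimate of the gap in the conductor-like model of toluene is the gap in the gas phase, to within 0.6 kcal/mol in eight cases of ten; a single barrier is another matter: its median move, 1.2 kcal/mol, is at least twice the gap's, 0.3 kcal/mol; what is counted is what the change of medium does to a pair's gap, not the error of the continuum model.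

With 0.3 kcal/mol, the move of this pair's gap lies within the allowance of 0.6 kcal/mol; the 2-fluorophenyl member has the lower barrier in the gas phase; in the conductor-like model of toluene the two are too close to call.

How often such an estimate holds was counted on some computed cases of the class; for further cases it may hold less often.

The members are compared by their boat transition states, and the chair ones are left out.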